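The question set is to follow the reaction `C[C:4](C)=[S+:5][O-:3].COC(=O)[C:7](SC)=[CH2:2]>>COC(=O)[C@:7]1(SC)[C:4](C)(C)[S:5][O:3][CH2:2]1` along its path, and to state how high its barrier stands, where its transition state lies and in what order its new bonds change.

The ring of atoms in which the bonds change has five members: C4, S5 and O3 come from `C[C:4](C)=[S+:5][O-:3]`, and C7 and C2 come from `[CH2:2]=[C:7](SC)C(=O)OC`. As drawn, from left to right, this step is a 1,3-dipolar cycloaddition of a sulfine (a thiocarbonyl oxide) to an alkene. In the sulfine, C4 bears two methyl groups and is doubly bonded to S5; S5 carries the formal positive charge and O3 the formal negative charge. In the alkene, C7 bears the methoxycarbonyl group and the methylthio group and is doubly bonded to the methylene end C2. Two bonds form as drawn: C4-C7 is a new bond between the two carbons, and O3-C2 is a new bond from the oxygen to the methylene end. C4-S5 drops to a single bond, and so does C7-C2. The product `COC(=O)[C@@:7]1(SC)[CH2:2][O:3][S:5][C:4]1(C)C` carries the ester and the methylthio group on C7 and both methyl groups on C4, and S5 stands between C4 and O3 in the ring. The transition state of the calculation is endo, with the ester carbonyl group s-trans to the reacting C7-C2 double bond.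

The bond orders are of Wiberg's kind, in the IAO basis. The level is B3LYP-D3(BJ)/def2-SVP in the gas phase and the energies are given in electronic energy, unless something else is named; a barrier is counted from the complex of the two partners.

Where does the transition state lie on the path? The transition state lies at 36% of the stretch of the path in which the bonds change. Judged by how far the bond changes have come, the transition state is early. The atoms to look at there are C4 and C7, and O3 and C2. 36% into the stretch of the path in which the bonds change, the electronic energy at B3LYP-D3(BJ)/def2-SVP in the gas phase stands at 17.5 kcal/mol above the complex of the two partners; C4-C7 is 2.88 Å long (bond order 0.16), O3-C2 is 1.71 Å long (0.60).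

How high is the barrier? The two partners have to pass a barrier of 17.5 kcal/mol in electronic energy above the complex of the two partners at B3LYP-D3(BJ)/def2-SVP in the gas phase. Beside it stands a barrier of 27.4 kcal/mol in electronic energy above the complex of the two partners at ωB97M-V/def2-TZVP//B3LYP-D3(BJ)/def2-SVP in the gas phase.

How far has each new bond come at the transition state? At the transition state, O3-C2 is further along than C4-C7. Do the two new bonds change together or one after the other? Along the path O3-C2 changes before C4-C7. At what point of the path does each of them reach the middle of its change? O3-C2 reaches half of its change at 31% of the stretch of the path in which the bonds change, and C4-C7 reaches half of its change at 70% of that stretch. Along the path the bonds change in one stage.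

The bond to look at next is C4-C7, between the carbon bearing the two methyl groups and the carbon bearing the ester group. 74% into the stretch of the path in which the bonds change, the electronic energy at B3LYP-D3(BJ)/def2-SVP in the gas phase stands at 9.4 kcal/mol above the complex of the two partners; C4-C7 is 2.24 Å long (bond order 0.53), O3-C2 is 1.46 Å long (0.91). At 74% of that stretch the path is not yet at its end: the energy there lies 28.4 kcal/mol above the minimum at the product end of the path. The calculation gives a reaction energy in electronic energy between the minima at the two ends of the path at B3LYP-D3(BJ)/def2-SVP in the gas phase that comes to -19.0 kcal/mol. A basis as small as def2-SVP describes oxidised sulfur poorly. This step's reaction energy is better taken from ωB97M-V/def2-TZVP, which on the same geometries gives -16.2 kcal/mol.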